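The forecaster's first thought was that this would be a four-centre exchange, with the carbonyl group of one molecule pushed into a carbon-carbon single bond of the other. Before going on, the names: partner A is `[H]/N=[C:3](\C)[CH:9]=C`, which bears C3 and C9, and partner B is `N[C:6](=[O:4])O`, which bears O4 and C6. Read off the drawing `N[C:6](O)=[O:4].[H]/N=[C:3](\C)[CH:9]=C>>[H]/N=[C:3](/C)[O:4][C:6](N)(O)[CH:9]=C`, the changes are these. C3-C9 breaks. C9-C6 forms and C3-O4 forms. The imine is drawn E in the reactant and Z in the product, the terminal vinyl group is drawn the same on both sides, and C6 ends up carrying the amino group, the hydroxyl group, O4 and the vinyl carbon C9. The four reacting atoms close a ring of four atoms at the transition state.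

Now the reasoning toward the guesses. The forecaster reasoned that the bond to be cut should be strengthened by conjugation between the imine and the alkene. It thought that the four-centre arrangement would give poor overlap with the carbonyl pi system. The forecaster argued that the amino and hydroxyl groups would make the carbonyl carbon less electrophilic by donation, and that the methyl group and the imine nitrogen would offer only some relief for positive character at C3. From all this the forecaster expected a barrier above anything a normal polar or pericyclic step would show. The forecaster judged that the step should cost energy overall, since a carbonyl pi bond, a conjugated sigma bond and the conjugation of the azadiene would be given away for two ordinary sigma bonds. It reasoned that the transition state would therefore be late. The carbon-oxygen bond was expected to be fairly well formed there, and the new carbon-carbon bond was expected to be still stretched.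

Now what comes out of the calculation, geometry to begin with. For the new carbon-carbon contact the saddle point has C9-C6 measuring 2.05 Å at the transition state, against C9-C6 measuring 1.52 Å at the product end of the path. The blind forecast of 2.05 Å for C9-C6 at the transition state was exactly right, which counts as a hit. The other new bond comes next: the optimised structure shows C3-O4 measuring 1.53 Å, to be set beside C3-O4 measuring 1.39 Å at the product end of the path. On this length, the blind forecast of 1.85 Å for C3-O4 at the transition state was 0.32 Å too long. The third length to note at the saddle point is C3-C9 measuring 1.86 Å, to be read beside C3-C9 measuring 1.48 Å at the reactant end of the path.

A note on terms for what comes next: by bond order is meant the Wiberg bond order in the IAO basis, by charge the IAO charge, at B3LYP-D3(BJ)/def2-SVP. Bond by bond, C3-O4 has covered 74% of the way to its product bond order at the transition state, and C9-C6 has covered 36% of the way to its product bond order. For the breaking bond, C3-C9 has covered 49% of the way to its product bond order. Over the set, the three forming and breaking bonds have made 53% of their change in bond order on average. As to where the saddle point lies on the path, the blind forecast that the transition state would be late does not hold: the saddle point is central.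

Last the energy, and the convention for it: barriers are counted from the complex of the two partners; unless something else is named they are given in electronic energy, in the gas phase, at ωB97M-V/def2-TZVP//B3LYP-D3(BJ)/def2-SVP. The end points are separated by a 21.4 kcal/mol reaction energy in electronic energy between the minima at the two ends of the path at ωB97M-V/def2-TZVP//B3LYP-D3(BJ)/def2-SVP in the gas phase. The climb itself is a barrier in electronic energy above the complex of the two partners at ωB97M-V/def2-TZVP//B3LYP-D3(BJ)/def2-SVP in the gas phase that comes to 97.6 kcal/mol. For the height, the blind forecast of 65.0 kcal/mol for the barrier in electronic energy above the complex of the two partners at ωB97M-V/def2-TZVP//B3LYP-D3(BJ)/def2-SVP in the gas phase was 32.6 kcal/mol too low.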